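Exam question: for the step `CCC[C:8]1=[C:6](Cl)[CH2:5][C:4](=[O:1])[CH2:9]1>>CCC[C:8]([C:6](Cl)=[CH2:5])=[CH2:9].[C-:4]#[O+:1]`, which bonds change, how does this step stand within its class, and what margin does a further step of that class need? The bonds to be broken are C5-C4 and C9-C4, and the double bonds to be made are C5-C6 and C8-C9. As drawn, from left to right, this step is a cheletropic loss of carbon monoxide from a cyclic ketone to a diene.

The reactant `CCC[C:8]1=[C:6](Cl)[CH2:5][C:4](=[O:1])[CH2:9]1` is a five-membered ring ketone built from the atoms C4, C5, C6, C8 and C9. C4 is the carbonyl carbon, double-bonded to O1 and flanked by two methylene groups, C5 and C9. C6 carries the chlorine atom, C8 carries the propyl chain, and the ring's double bond joins C6 and C8. The product side holds two molecules, and neither has a ring. One is the open-chain diene `[CH2:5]=[C:6](Cl)[C:8](=[CH2:9])CCC`, in which C6-C8 drops to a single bond and C5 and C9 are the two methylene ends. The other is carbon monoxide, `[C-:4]#[O+:1]`, made of C4 and O1 alone, with a triple bond between them, a formal negative charge on C4 and a formal positive charge on O1.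

The comparison is of electronic energies in the gas phase; reaction energies are differences between the separate, relaxed molecules of the two sides; the two levels differ in how the energy is computed, not in the structures: the geometries are those of B3LYP-D3(BJ)/def2-SVP. For this step the calculation gives a reaction energy of 32.8 kcal/mol at B3LYP-D3(BJ)/def2-SVP and of 27.5 kcal/mol at ωB97M-V/def2-TZVP; the shift is -5.3 kcal/mol. For this class (454 counted steps), the median shift is -4.6 kcal/mol and eight of ten fall between -6.5 kcal/mol and -3.4 kcal/mol; this step, one of those counted, lies inside that span. Given a further step of the class, its reaction energy at B3LYP-D3(BJ)/def2-SVP less 4.6 kcal/mol stands for the one at ωB97M-V/def2-TZVP, allowing 1.9 kcal/mol, that span's farthest reach from its median; such a margin covers the move from one level to the other and says nothing of the error left at the second. On this step: 32.8 kcal/mol less 4.6 kcal/mol gives 28.2 kcal/mol; the calculation at ωB97M-V/def2-TZVP has 27.5 kcal/mol, 0.7 kcal/mol away, inside the margin.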